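`C/[C:6](=[CH:7]/[C:1](C(F)(F)F)=[O:2])[O:5][C:3](=O)c1ccncc1`

You are looking for one bond to make, O2-C3, and one bond to break, O5-C3, in this reaction: `C/[C:6](=[CH:7]/[C:1](C(F)(F)F)=[O:2])[O:5][C:3](=O)c1ccncc1>>C[C:6](/[CH:7]=[C:1](/C(F)(F)F)[O:2][C:3](=O)c1ccncc1)=[O:5]`. As drawn, from left to right, this step is a 1,5-shift of an acyl group between the two oxygens of an enol ester of a 1,3-dicarbonyl compound. What is the reactant? Start at C6: it carries a methyl group, the enol oxygen O5 and a double bond to C7, which bears one hydrogen. C7 is joined to C1, a ketone carbon with O2 as its carbonyl oxygen and a trifluoromethyl group as its other substituent. O5 is tied to C3, the carbonyl carbon of the ester. C3 also carries a pyridine ring, attached through the ring carbon opposite the nitrogen. As drawn, O5 and C1 stand on the same side of the double bond C7-C6. What stays untouched? C3 keeps its carbonyl oxygen and its pyridine ring on both sides of the arrow; the oxygen that links it to the chain is O5 in the reactant and O2 in the product. And what happens along the chain between those two oxygens? O2-C1 drops to a single bond, C1-C7 rises to a double bond, C7-C6 drops to a single bond, and C6-O5 rises to a double bond. What is new in the product? C6 now bears the methyl group and a ketone oxygen, O5, while C1 bears the trifluoromethyl group and the ester oxygen O2, with O2 and C6 on the same side of the double bond C1-C7. On geometries from B3LYP-D3(BJ)/def2-SVP throughout: electronic energies in the gas phase, with barriers from the reactant at its lowest located minimum. This step's barrier reads 19.9 kcal/mol at M06-2X/def2-TZVP and 17.4 kcal/mol at ωB97M-V/def2-TZVP, a move by -2.5 kcal/mol. The 208 steps of its class computed alike show -2.2 kcal/mol in the median for that change, eight of ten between -2.6 kcal/mol and -1.7 kcal/mol: this step lies inside that span. A next step of this class computed alike: its barrier at M06-2X/def2-TZVP plus the class's median, give or take 0.5 kcal/mol, is what to expect at ωB97M-V/def2-TZVP: it held in eight of ten or more of these steps. This step's own sum, 17.7 kcal/mol, misses its barrier at ωB97M-V/def2-TZVP by 0.3 kcal/mol: within the allowance; with nothing added the two barriers lie 2.5 kcal/mol apart; this step is one of the 208 steps counted.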